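`Br[C:4]([CH:7]=[CH2:9])=[CH2:1].COC(=O)[C:2](SC)=[CH2:6]>>COC(=O)[C@@:2]1(SC)[CH2:1][C:4](Br)=[CH:7][CH2:9][CH2:6]1`

`Br[C:4]([CH:7]=[CH2:9])=[CH2:1].COC(=O)[C:2](F)=[CH2:6]>>COC(=O)[C@@:2]1(F)[CH2:1][C:4](Br)=[CH:7][CH2:9][CH2:6]1`

The two reactions shown share their class: either one, taken from left to right as drawn, is a Diels-Alder reaction.

Both reactions have the same diene on the left-hand side: a four-carbon chain running C1, C4, C7, C9, with double bonds C4-C1 and C9-C7 and a bromine on C4. Beside it stands a second molecule, an alkene with the double bond C6-C2, a methylene end at C6 and the methyl ester group on C2. The right-hand side of each reaction is one molecule, a six-membered ring made of C1, C2, C6, C9, C7 and C4. Two bonds are new there: C9-C6 and C1-C2. C4-C1, C9-C7 and C6-C2 each drop to a single bond, so those three double bonds are gone. C7-C4 rises to a double bond. The one group that differs sits on C2: the methylthio member has a methylthio group there, bound through sulfur, and the fluoro member has a fluorine atom. On the left-hand side, that group stands directly on one end of the double bond C6-C2. On the right-hand side, it stands on the same atom, now a ring carbon bonded to C1 and C6, and both of those bonds are ones that change.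

Neither the level nor the medium changes: each number is a reaction energy at B3LYP-D3(BJ)/def2-SVP in the gas phase; reaction energies are ranked with their signs, the more negative being the lower, and not ranked at 1.0 kcal/mol or less apart; either member's reaction energy is a difference between the separate, relaxed molecules of the two sides: right-hand side less left-hand side; the same structures, optimised at B3LYP-D3(BJ)/def2-SVP, are used for both kinds of energy, and the harmonic frequencies come from that level; each free energy is that of ideal gases at 1 atm and 298.15 K; both reactions join two molecules into one; the entropy lost with the free motion of two molecules enters only the free energy, with a plus sign.

For the reaction energy in electronic energy the calculation returns -48.0 kcal/mol for the methylthio member and -49.1 kcal/mol for the fluoro member: the fluoro member is lower in reaction energy by 1.1 kcal/mol.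

The methylthio member has a reaction energy of -28.4 kcal/mol in free energy, the fluoro member one of -30.0 kcal/mol; the two differ by 1.6 kcal/mol, with the fluoro member the lower.

The fluoro member's reaction energy less the methylthio member's equals the energy of an exchange on paper, in which the fluoro member's reaction runs forwards and the methylthio member's backwards.

As the kind of energy changes, the methylthio member's reaction energy shifts by +19.6 kcal/mol, the fluoro member's by +19.1 kcal/mol; that takes the difference from -1.1 kcal/mol to -1.6 kcal/mol: a change of 0.5 kcal/mol.

The count for this class covers 3,577 pairs built from 3,821 reactions: the median sizes are 18.9 kcal/mol for the shift of a reaction energy and 0.4 kcal/mol for the change of a difference; in eight pairs out of ten the change stays at 0.8 kcal/mol or less; a lower member can be named in electronic energy in 2,301 pairs: in free energy the same member is lower in 2,071, the other in none, and the call is too close in 230; this pair is part of that count.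

Looking ahead to the next pair of this class, no correction is applied: the difference in electronic energy is taken over in free energy, and eight times out of ten that misses by 0.8 kcal/mol or less; of the 2,301 ranked pairs the ranking survives in 2,071; for a single reaction energy the median shift is 18.9 kcal/mol, two times the difference's 0.4 kcal/mol or more; what is measured is the change of the kind of energy, not the error of the harmonic treatment.

For this pair the rule is off by 0.5 kcal/mol, a miss within the 0.8 kcal/mol that covers eight pairs in ten; and the fluoro member keeps the lower reaction energy from electronic energy to free energy.

How often such an estimate holds was counted on some computed cases of the class; for further cases it may hold less often.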